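The bonds to be made and broken are read from the labelled reaction `CC/[CH:3]=[CH:8]/[CH+][C:5](C(F)(F)F)=[CH2:9]>>CC[C@H:3]1[CH2:9][C+:5](C(F)(F)F)C=[CH:8]1`. As drawn, from left to right, this step is a 4 pi electrocyclic ring closure of a pentadienyl cation. One bond forms, C9-C3, and no bond breaks. C9-C5 drops to a single bond, and C8-C3 drops to a single bond. The reactant is a monocation built on an open chain of five carbons, which runs C3, C8, an unlabelled carbon, C5, C9, with C3 and C9 at its two ends. C3 carries an ethyl group and one hydrogen and is doubly bonded to C8, which carries one hydrogen. The unlabelled carbon bonded to C8 carries one hydrogen and the formal positive charge as drawn. On its other side stands C5, which bears a trifluoromethyl group and is doubly bonded to C9, a methylene end. The formally cationic carbon therefore stands between two carbon-carbon double bonds, and the substituents lie on different parts of the chain: the ethyl group at one end, and the trifluoromethyl group on the carbon next to the other end. The new bond joins the two chain ends within the one molecule. The product contains a five-membered carbocycle made of C3, C9, C5, the unlabelled carbon and C8. Its C3 is a stereocentre bearing the ethyl group, C5 now bears the formal positive charge beside the trifluoromethyl group, and the remaining ring double bond joins C8 to the unlabelled carbon. Both barriers are electronic energies in the gas phase, counted from the reactant at its lowest located minimum, on geometries from B3LYP-D3(BJ)/def2-SVP. At B3LYP-D3(BJ)/def2-SVP this step's barrier is 15.6 kcal/mol, at ωB97M-V/def2-TZVP 13.3 kcal/mol: a move by -2.3 kcal/mol. The 188 steps of its class computed alike show -2.1 kcal/mol in the median for that change, eight of ten between -4.1 kcal/mol and -0.4 kcal/mol: this step lies inside that span. A next step of this class computed alike: its barrier at B3LYP-D3(BJ)/def2-SVP plus the class's median, give or take 2.0 kcal/mol, is what to expect at ωB97M-V/def2-TZVP: it held in eight of ten or more of these steps. For this step the sum is 13.5 kcal/mol and the barrier at ωB97M-V/def2-TZVP 13.3 kcal/mol: 0.2 kcal/mol apart, within the allowance; without the median added the miss is 2.3 kcal/mol; this step is one of the 188 steps counted.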